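`C/[N:6]=[N+:2](\C)[N-:8]C(=O)C(F)(F)F.C/[CH:7]=[CH:9]/OC(F)(F)F`

Reading the drawing the way I read any scheme, I start with the groups on and next to the reacting atoms: in the azimine a methyl on N6, a methyl on the middle nitrogen N2 and a trifluoroacetyl group on N8, and in the alkene a methyl on C7 and a trifluoromethoxy group on C9, as in `C/[N:6]=[N+:2](\C)[N-:8]C(=O)C(F)(F)F.C/[CH:7]=[CH:9]/OC(F)(F)F>>C[N:6]1[N:2](C)[N:8](C(=O)C(F)(F)F)[C@@H:7](C)[C@@H:9]1OC(F)(F)F`. As drawn, from left to right, this step is a 1,3-dipolar cycloaddition of an azimine to an alkene. On the left stand two separate molecules. The azimine is an open chain of three nitrogens, N6, N2 and N8, drawn with its one double bond at the N6 end. N2 carries the formal plus charge and N8 the formal minus charge. On N8 the trifluoroacetyl group is attached through its carbonyl carbon. The alkene has one hydrogen on each of C7 and C9, its methyl and its trifluoromethoxy group are drawn trans across the double bond, and that group is attached to C9 through oxygen. On the right stands one molecule, a saturated five-membered ring of three nitrogens and two carbons, with no formal charges. Two bonds form: N6-C9 joins the end nitrogen with the methyl to the carbon with the trifluoromethoxy group, and N8-C7 joins the acylated nitrogen to the carbon with the methyl. No atom leaves. What is gone are the two double bonds: N6-N2 drops to a single bond, and C9-C7 drops to a single bond. C7 and C9 are both drawn as stereocentres in the product. All energies are electronic energies in the gas phase; both levels are run on one set of geometries, from B3LYP-D3(BJ)/def2-SVP; by reaction energy is meant the difference between the separate, relaxed molecules of the two sides. The reaction energy of this step is -50.2 kcal/mol at B3LYP-D3(BJ)/def2-SVP, -38.1 kcal/mol at B3LYP-D3(BJ)/def2-TZVP: the reaction energy shifts by +12.1 kcal/mol. Within the class, over 232 counted steps, the median shift is +10.0 kcal/mol, with eight of ten between +8.5 kcal/mol and +11.5 kcal/mol; this step is among those counted and lies over that span. Given a further step of the class, its reaction energy at B3LYP-D3(BJ)/def2-SVP plus 10.0 kcal/mol stands for the one at B3LYP-D3(BJ)/def2-TZVP, give or take 1.5 kcal/mol, that span's farthest reach from its median; what the margin covers is the shift's spread among the counted steps, not the error of either level. Applied to this step, the rule turns -50.2 kcal/mol into -40.2 kcal/mol (plus 10.0 kcal/mol), where B3LYP-D3(BJ)/def2-TZVP gives -38.1 kcal/mol, a gap of 2.1 kcal/mol, outside the margin. With the geometries unchanged, a better level, ωB97M-V/def2-TZVP, gives this step a reaction energy of -50.5 kcal/mol.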